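In `[N-:9]=[N+:4]=[O:6].C[C:7]#[C:8]c1cccnc1>>C[c:7]1[n:9][n:4][o:6][c:8]1-c1cccnc1`, the alkyne carbon C7 carries a methyl group and the alkyne carbon C8 carries a pyridine ring, and one ring carbon separates the attachment carbon from the ring nitrogen. The step drawn here, read from left to right, is a 1,3-dipolar cycloaddition of nitrous oxide to an alkyne. Nitrous oxide, `[N-:9]=[N+:4]=[O:6]`, is an open chain of three atoms: N9 at one end, N4 in the middle, O6 at the other end. It is drawn with a negative charge on N9, a positive charge on N4, and double bonds N4-N9 and O6-N4. Both end atoms, N9 and O6, are bonded to N4 alone. The alkyne `C[C:7]#[C:8]c1cccnc1` has C8-C7 as its triple bond, and neither C7 nor C8 bears a hydrogen. The product `C[c:7]1[n:9][n:4][o:6][c:8]1-c1cccnc1` is one molecule, with a five-membered ring made of O6, N4, N9, C7 and C8 and no formal charges. Of those five ring atoms, three come from nitrous oxide and two from the alkyne. Two bonds are new on that side: O6-C8 closes one end of the ring and N9-C7 closes the other. No atom is lost, and no bond is gone from the drawing. The pyridine ring is now bonded to a ring carbon next to O6, and the methyl group to a ring carbon next to N9.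

The two levels differ in how the energy is computed, not in the structures: the geometries are those of B3LYP-D3(BJ)/def2-SVP; the comparison is of electronic energies in the gas phase; a reaction energy is the difference between the separate, relaxed molecules of the two sides. This step's reaction energy is -40.5 kcal/mol at M06-2X/def2-TZVP and -44.1 kcal/mol at ωB97M-V/def2-TZVP: the reaction energy shifts by -3.6 kcal/mol. Among the 119 steps counted for this class, the shift has its median at -3.3 kcal/mol; -3.9 kcal/mol to -3.0 kcal/mol holds eight of ten; among those counted, this step lies inside that span. For a further step of this class, take 3.3 kcal/mol off its reaction energy at M06-2X/def2-TZVP to estimate the one at ωB97M-V/def2-TZVP, usually to within 0.6 kcal/mol (how far that span reaches from its median); what the margin covers is the shift's spread among the counted steps, not the error of either level. For this step the rule yields -40.5 kcal/mol less 3.3 kcal/mol, that is -43.8 kcal/mol; at ωB97M-V/def2-TZVP the calculation gives -44.1 kcal/mol; the two values lie 0.3 kcal/mol apart, inside the margin; if the 3.3 kcal/mol is left out, the gap comes to 3.6 kcal/mol.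

How often such an estimate holds was counted on some computed cases of the class; for further cases it may hold less often.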